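Here is the step: `CC[C@H](C)c1ccc(-n2c(=S)oc3c[c:6]([I:3])ccc3c2=S)cc1.[Cu:2]<-1([N:4]2C(=[O:5])CCC2)<-[NH:1](C)CC[NH]1C>>[Cu:2]<-1([c:6]2ccc3c(=S)n(-c4ccc(cc4)[C@@H](C)CC)c(oc3c2)=S)([N:4]2C(=[O:5])CCC2)(<-[NH](CC[NH:1]1C)C)[I:3]`. Start at the sec-butyl group at the far end of the organic partner and pass through the benzene ring that carries it. You then reach the ring nitrogen of a heterocycle holding two thione groups and a ring oxygen. That heterocycle is fused to a second benzene ring, where C6 carries I3, and from there you cross to the metal. What sits on it? In the starting complex Cu2 holds dimethylethylenediamine and a deprotonated pyrrolidinone. N4 is the ring nitrogen of that pyrrolidinone, O5 is its carbonyl oxygen, and H1 sits on a diamine nitrogen. How do the partners meet? At the start the two molecules lie together as one complex. The aryl halide is not yet bound to Cu2 at the start, and its approach is part of the climb. As drawn, the step is an oxidative addition of an aryl halide to a neutral copper complex. As drawn, Cu2-C6 and Cu2-I3 form while C6-I3 breaks. The structures and energies are those of a neural network potential named OrbMol v2. The complex was taken as a singlet throughout.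

The forecaster was given the structures, the type of step, the method and a remark on the start, but no number. The forecaster read the metal as an electron-rich copper centre, pushed by the chelating diamine through its neutral nitrogens and by the amidate through N4, with O5 perhaps lending some support. Even so, it judged that reaching copper's oxidised state stayed costly, as the d-shell held its electrons tightly, and it looked for a substantial barrier, though not an extreme one. The electron-poor heterocycle fused to the ring bearing C6 seemed to sink the acceptor orbital and to welcome charge flowing into the weak C6-I3 bond, which trimmed the estimate. Against that, it reasoned, the complex might lie held to the large polarisable arene at the start, a stacking partly lost on the way up, and charge separation at the top found no outside help. It judged the crowded product, with aryl, iodide, amidate and both amines on poorly supported oxidised copper, to lie uphill. From an uphill step it inferred a late saddle point resembling the product, with Cu2-C6 almost formed and C6-I3 stretched well past its ordinary length.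

OrbMol v2 aims to copy ωB97M-V/def2-TZVPD; a small network taught at that level on similar steps corrected the electronic energies. How tall is the climb? Barriers count from the starting form, as gas-phase electronic energy. The calculation locates a saddle point 9.5 kcal/mol above the start. The start is one located arrangement of the partners, in one conformer, which need not be the lowest. The guess of 24.0 kcal/mol for the barrier turned out 14.5 kcal/mol too high. Counted from the start, the final form is 5.1 kcal/mol higher. The forecast of 9.0 kcal/mol for end minus start ended up 3.9 kcal/mol too high. Only this one step of the cycle was calculated.

What happens to the bond that breaks? C6-I3 goes from 2.09 Å in the starting form to 2.33 Å at the top of the barrier and to 2.89 Å in the final form. For C6-I3 at the transition state the guess was 2.45 Å, 0.12 Å too long. And the bonds to the metal? Cu2-C6 runs from 2.05 Å at the top of the barrier to 1.90 Å in the final form. For Cu2-C6 in the transition state the forecast came to 2.00 Å, 0.05 Å too short. Cu2-I3 is 2.55 Å at the top of the barrier and 2.49 Å in the final form. Cu2-N4 moves from 1.98 Å at the top of the barrier to 1.94 Å in the final form. How do the angles at Cu2 respond? At the top of the barrier the angle C6-Cu2-I3 is 60°, in the final form 81°. The angle N4-Cu2-C6 moves from 97° at the top of the barrier to 87° in the final form. And the named atoms still left over? H1···O5 goes from 1.9 Å in the starting form to 1.8 Å at the top of the barrier and to 1.7 Å in the final form. One nitrogen of the chelating ligand is held only loosely by copper once this step has ended.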